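In `[N-:8]=[N+:9]=[O:5].CC(C)OC[C:7]#[CH:2]>>CC(C)OC[c:7]1[n:8][n:9][o:5][cH:2]1`, the bonds that have to be made are O5-C2 and N8-C7, and no link between two atoms has to be cut outright. The step drawn here, read from left to right, is a 1,3-dipolar cycloaddition of nitrous oxide to an alkyne.

On the left stand two molecules. Nitrous oxide, `[N-:8]=[N+:9]=[O:5]`, is a chain of three atoms, with N8 at one end, N9 in the middle and O5 at the other end. It is drawn with two double bonds, a negative charge on N8 and a positive charge on N9. The alkyne, `[CH:2]#[C:7]COC(C)C`, is an ether with a triple bond between C2 and C7. C2 is the open end of that triple bond and carries one hydrogen. C7 carries a methylene group, which leads to the ether oxygen and the isopropyl group beyond it.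

On the right stands one molecule, `CC(C)OC[c:7]1[cH:2][o:5][n:9][n:8]1`. Its ring has five atoms: one oxygen, two nitrogens and two carbons. The oxygen end of the chain, O5, is bonded to the hydrogen-bearing carbon C2, and the nitrogen end, N8, to C7, the carbon with the ether side chain. The triple bond of the alkyne and the two double bonds of the chain are gone as drawn, and those atom pairs are now ring neighbours. The formal charges on N8 and N9 are gone as well.

For both reaction energies the reactant side's energy is taken off the product side's: a difference between the separate, relaxed molecules of the two sides; throughout this class two molecules become one; the level is B3LYP-D3(BJ)/def2-SVP in the gas phase, for geometries and harmonic frequencies too. This step's reaction energy: -45.8 kcal/mol in electronic energy, -42.3 kcal/mol with zero-point energy; the correction is +3.5 kcal/mol. Every vibration keeps some energy even at absolute zero, its zero-point energy, and the correction is the change of that energy; where two molecules join, part of their translation and rotation turns into new vibrations, which add to the product side's zero-point energy. Over 30,156 computed steps of every class in which two molecules become one (up to 28 non-hydrogen atoms), the middle one of the corrections is +4.5 kcal/mol; four in five stay between +3.4 kcal/mol and +5.6 kcal/mol; for a step whose class is not counted, that gives the rule by the count of molecules: electronic reaction energy plus 4.5 kcal/mol, margin 1.1 kcal/mol. That count is mostly of cycloadditions, though, and a whole class of any kind can lie outside its margin. Narrowed to this class (119 counted steps) the median correction is +3.6 kcal/mol and four in five fall between +3.3 kcal/mol and +3.8 kcal/mol; this step's own correction lies inside that range. Knowing the class sharpens the estimate: add 3.6 kcal/mol to the electronic reaction energy of a further step to reach the one with zero-point energy, margin 0.3 kcal/mol (how far that range reaches from its median: at least four in five of the counted steps stay within that margin); it is the correction's spread that the margin measures: how accurate the reaction energy is at this level is another matter. Here the rule by the count of molecules yields -41.3 kcal/mol and the calculation -42.3 kcal/mol: a gap of 1.0 kcal/mol, inside that rule's margin of 1.1 kcal/mol. By the class's rule the estimate is -45.8 kcal/mol plus 3.6 kcal/mol, or -42.2 kcal/mol: a gap of 0.1 kcal/mol to the computed -42.3 kcal/mol, inside that rule's margin of 0.3 kcal/mol; here the class's rule comes nearer.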